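The bonds that have to go in `C[C@H:2]1[CH:1]=[C:7](Cl)[CH2:8][O:4][C:9]1=O>>C/[CH:2]=[CH:1]/[C:7](Cl)=[CH2:8].O=[C:9]=[O:4]` are C2-C9 and C8-O4.

The step drawn here, read from left to right, is a retro-hetero-Diels-Alder loss of carbon dioxide from a 3,6-dihydro-2-pyranone to a diene.

Note to self: walk round the reactant `C[C@H:2]1[CH:1]=[C:7](Cl)[CH2:8][O:4][C:9]1=O` atom by atom and keep the labels straight. Its ring has six atoms, in the order C2, C1, C7, C8, O4, C9, and closes through the bond from C9 back to C2. C2 is the one stereocentre: it bears a methyl group and one hydrogen, and it is bonded to C1 and C9. C1 carries one hydrogen and is doubly bonded to C7. C7 carries the chlorine and is singly bonded to C8. C8 is a methylene group between C7 and the ring oxygen O4. O4 is the ester oxygen, bonded to C8 and C9. C9 is the carbonyl carbon. Its carbonyl oxygen has no label, and that double bond stays as it is from one end of the step to the other.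

Now cut. With C2-C9 gone, C9 is free of the carbon chain on one side. With C8-O4 gone, O4 is free of it on the other. C9, O4 and the carbonyl oxygen leave as `O=[C:9]=[O:4]`, and C2, C1, C7 and C8 stay behind as the four-carbon chain of the diene `C/[CH:2]=[CH:1]/[C:7](Cl)=[CH2:8]`. Two bonds break, and no bond forms between atoms that start apart. Everything else is a change of order along bonds already there. O4-C9 rises to a double bond, which gives the carbon dioxide its second one. C2-C1 rises to a double bond, drawn trans in the diene. C7-C8 rises to a double bond. C1-C7 drops to a single bond.

Check the groups at the atoms involved. The methyl group stays on C2, which ends as a doubly bonded carbon with one hydrogen, so the stereocentre is gone from the drawn product. The chlorine stays on C7, an inner carbon of the diene right next to the methylene end C8. So one broken bond starts from a carbon bearing a methyl group, and the other from a methylene carbon next to the carbon bearing chlorine.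

A bond's progress is the share made of its change in Wiberg bond order from end to end of the path; the energies, electronic, in the gas phase, at B3LYP-D3(BJ)/def2-SVP, count from the minimum at the reactant end of the path.

The barrier comes to 41.0 kcal/mol, the reaction energy to -3.1 kcal/mol.

The saddle point in numbers: C2-C9 1.83 Å (bond order 0.56) and C8-O4 2.10 Å (bond order 0.33).

53%: so far, on the mean, the two breaking bonds have come at the saddle point; over 409 steps of the class, computed alike, the median is 53%, and the middle eight tenths run from 50% to 56%: this step lies inside that span.

Of these steps the half with a reaction energy of -0.4 kcal/mol or under has its saddle points at a median of 53%, the other half at 54%: within a point of each other: in this class the two halves do not part; this step is of the half with the lower reaction energies.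

Three classes computed alike, in the order of their median reaction energies, each with that median and with the median of how far the bonds have come at its saddle points: a Curtius rearrangement, 165 steps: -47.7 kcal/mol, 35%; a [2+2] cycloaddition of two ketenes to a 4-alkylidene beta-lactone (the diketene type), 251 steps: -30.8 kcal/mol, 33%; this step's class, 409 steps: -0.4 kcal/mol, 53%.

Over the steps of this step's class the bond in C2-C9's place is the further along at the saddle point in 0 of every 100, the one in C8-O4's place in 100; in 0 the two are level or no call can be made; in this step C8-O4 is the further along.

Within 3 points of the median of this step's class: there lie eight of ten or more of its steps, and so much a next step of the class has to allow for. At the more reliable ωB97M-V/def2-TZVP the median reaction energy for the Curtius rearrangement would be about -56 kcal/mol in place of -47.7 kcal/mol.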